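The forecaster thought first of one cyclic transition state for `c1coc(C[S:6][O:5][CH2:2][C:1]#[CH:3])n1>>c1coc(C[S@:6]([CH:3]=[C:1]=[CH2:2])=[O:5])n1`.

The step drawn here, read from left to right, is a [2,3]-sigmatropic rearrangement of a propargylic sulfenate to an allenyl sulfoxide.

On the left, S6 carries the oxazolylmethyl group and is bonded to O5, and O5 is bonded to the propargylic carbon C2. C2 is joined to C1, and C1 is joined to the terminal carbon C3 by the triple bond. On the right, S6 is bonded to C3 and doubly bonded to O5, and the chain of C3, C1 and C2 is an allene. C2-O5 breaks and C3-S6 forms. At the transition state the reacting atoms form a ring of five atoms.

The forecaster reasoned that the sulfur lone pair would attack C3 as the carbon-oxygen bond broke. It argued that the very strong sulfur-oxygen double bond of the product would drive the step. The lone pair was thought to be a soft and readily available nucleophile. The chain should place C3 near S6 in the five-atom arrangement, and the terminal alkyne should offer no hindrance at that carbon. The forecaster judged the oxazole ring a spectator that should temper the nucleophilicity of sulfur slightly. The forecaster inferred its figure for the barrier from these points. The breaking bond should be stretched beyond its equilibrium value at the transition state, and it should still be unsevered there. The forming carbon-sulfur bond should still be long since it involves the large sulfur atom. The forecaster expected a clearly exothermic step with synchronous reorganisation of the bonds, and it concluded that the transition state would be central.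

Now the calculation. The path has a single stage. For its height, unless something else is named, an energy here is an enthalpy at ωB97M-V/def2-TZVP on geometries from B3LYP-D3(BJ)/def2-SVP in the gas phase, and a barrier is counted from the minimum at the reactant end of the path. The calculation gives a barrier of 20.3 kcal/mol in enthalpy above the minimum at the reactant end of the path at ωB97M-V/def2-TZVP//B3LYP-D3(BJ)/def2-SVP in the gas phase. The blind forecast of 17.0 kcal/mol for the barrier in enthalpy above the minimum at the reactant end of the path at ωB97M-V/def2-TZVP//B3LYP-D3(BJ)/def2-SVP in the gas phase came out 3.3 kcal/mol too low. Over the whole step, the computed balance is a reaction energy of -5.0 kcal/mol in enthalpy between the minima at the two ends of the path at ωB97M-V/def2-TZVP//B3LYP-D3(BJ)/def2-SVP in the gas phase.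

The geometry comes next. The carbon-oxygen bond enters the step with C2-O5 at 1.43 Å at the reactant end of the path. The optimised structure has C2-O5 at 1.94 Å at the transition state; the forecast of 1.95 Å for C2-O5 came out 0.01 Å too long, which counts as a hit. The forming bond finishes with C3-S6 at 1.83 Å at the product end of the path. In the optimised structure the same pair of atoms appears as C3-S6 at 2.31 Å at the transition state; the forecast of 2.40 Å for C3-S6 came out 0.09 Å too long, which counts as a hit.

The motion across the saddle point comes with a single imaginary frequency of 298i cm-1. Within that motion, C2-O5 makes up 59% of the stretching of the two forming and breaking bonds in the imaginary mode, and C3-S6 makes up 41% of the stretching of the two forming and breaking bonds in the imaginary mode.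

The electronic structure is the remaining question, and the bond orders are of Wiberg's kind, in the IAO basis and the charges are IAO charges, at B3LYP-D3(BJ)/def2-SVP. The atoms of the sulfur-oxygen link begin with S6 with a charge of 0.34 e at the reactant end of the path and O5 with a charge of -0.49 e. They then carry S6 with a charge of 0.69 e at the transition state and O5 with a charge of -0.66 e. The bonds that form and break appear as C3-S6 with a bond order of 0.40 and C2-O5 with a bond order of 0.44. Around them the computed structure has C1-C2 with a bond order of 1.45, O5-S6 with a bond order of 1.16 and C3-C1 with a bond order of 2.36.

How far has each bond come? C3-S6 has made 48% of its change in bond order, and C2-O5 has made 54% of its change in bond order. On average the two forming and breaking bonds stand at 51% of their change in bond order. The blind forecast that the transition state would be central holds: the transition state is central.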